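Let us start with what is on the board: `COC(=O)OC[C:5]#[CH:2].C[S:1][OH:4]>>COC(=O)OC/[CH:5]=[CH:2]/[S@:1](C)=[O:4]`. On the left, C2 is the terminal alkyne carbon and carries its own hydrogen. C5, the inner alkyne carbon, carries a methylene group, and that methylene leads through oxygen to the methyl carbonate group. In the other molecule, S1 carries a methyl group and O4, and O4 carries H4. Now we read across to the right. C2-S1 forms. C5-H4 forms. O4-H4 breaks. C5-C2, drawn triple on the left, stands double on the right, and S1 keeps its methyl group and O4, with S1-O4 going from single to double.

As drawn, from left to right, this step is a syn addition of a sulfenic acid to an alkyne over five centres, giving the vinyl sulfoxide.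

We have two questions to put on the board. How high is the barrier of this step? And what exactly do we mean by the barrier, given that one saddle point can be quoted in several kinds of energy and from two starting points?

We need a convention before we write any energy down. What follows is electronic energy at ωB97M-V/def2-TZVP on geometries from B3LYP-D3(BJ)/def2-SVP in the gas phase, with each barrier counted from the separated molecules, wherever nothing else is named. On that footing the calculation finds a barrier of 11.0 kcal/mol in electronic energy above the separated molecules at ωB97M-V/def2-TZVP//B3LYP-D3(BJ)/def2-SVP in the gas phase.

Now we walk along the kinds of energy, one rung at a time. The first rung brings a barrier of 10.2 kcal/mol in electronic energy with zero-point energy above the separated molecules at ωB97M-V/def2-TZVP//B3LYP-D3(BJ)/def2-SVP in the gas phase. The next brings a barrier of 9.4 kcal/mol in enthalpy above the separated molecules at ωB97M-V/def2-TZVP//B3LYP-D3(BJ)/def2-SVP in the gas phase. Then comes a barrier of 22.7 kcal/mol in free energy (harmonic, 1 atm) above the separated molecules at ωB97M-V/def2-TZVP//B3LYP-D3(BJ)/def2-SVP in the gas phase. A further rung brings a barrier of 23.4 kcal/mol in free energy (low modes after Grimme, 1 atm) above the separated molecules at ωB97M-V/def2-TZVP//B3LYP-D3(BJ)/def2-SVP in the gas phase.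

One rung remains, the standard state. The standard state of a free energy is the reference concentration at which each species is counted, and for dissolved species that is a fixed number of moles per litre. Written for that state, the step has a barrier of 20.8 kcal/mol in free energy (harmonic, 1 M) above the separated molecules at ωB97M-V/def2-TZVP//B3LYP-D3(BJ)/def2-SVP in the gas phase. Beside it we write a barrier of 21.5 kcal/mol in free energy (low modes after Grimme, 1 M) above the separated molecules at ωB97M-V/def2-TZVP//B3LYP-D3(BJ)/def2-SVP in the gas phase.

Up to now we have counted from one place on the board. The two partners also meet in a complex at the reactant end of the path, and that minimum is a starting point of its own. From there the calculation has a barrier of 19.3 kcal/mol in electronic energy above the complex of the two partners at ωB97M-V/def2-TZVP//B3LYP-D3(BJ)/def2-SVP in the gas phase. Turning to free energy, we write a barrier of 18.4 kcal/mol in free energy (low modes after Grimme, 1 M) above the complex of the two partners at ωB97M-V/def2-TZVP//B3LYP-D3(BJ)/def2-SVP in the gas phase.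

How far apart do the two zeros lie? Counted from the complex of the two partners the barrier in electronic energy at B3LYP-D3(BJ)/def2-SVP in the gas phase is 12.4 kcal/mol higher than counted from the separated molecules. One caution: in a basis of this size each partner borrows the other's basis functions once the two are close, which lowers the complex and the transition state by a few kcal/mol against the separated molecules (basis-set superposition).

Where does the step lead? The step has a reaction energy that comes to -15.8 kcal/mol in electronic energy between the minima at the two ends of the path at B3LYP-D3(BJ)/def2-SVP in the gas phase. It also has a reaction energy that comes to -25.1 kcal/mol in electronic energy between the minima at the two ends of the path at ωB97M-V/def2-TZVP//B3LYP-D3(BJ)/def2-SVP in the gas phase.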